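`CC(C)(c1ccc(C#N)cc1)[CH:6]=[O+:3][BH3-:5]`

A: Take the left side first. C6 is a carbonyl carbon that bears one hydrogen and a quaternary carbon, and that quaternary carbon carries two methyl groups and a benzene ring with a cyano group at the para position. O3 stands next to C6 with a formal plus charge. It is bonded to B5, which has a formal minus charge and three hydrogens, H5 among them. As drawn, the step runs `CC(C)(c1ccc(C#N)cc1)[CH:6]=[O+:3][BH3-:5]>>CC(C)(c1ccc(C#N)cc1)[CH2:6][O:3][BH2:5]`

B: What changes between the two sides?

A: H5 moves from B5 to C6. B5-H5 breaks, H5-C6 forms, and C6-O3 drops to a single bond. On the right, C6 bears two hydrogens and the formal charges are gone. As drawn, from left to right, this step is a hydride shift from boron to carbon in the Lewis adduct of a borane and a carbonyl compound.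

B: Then two questions are open. How high is the barrier on the way there, and how far does that number differ from level to level? Where do the structures come from?

A: The saddle point and the minima on both sides were optimised at B3LYP-D3(BJ)/def2-SVP, and every other level is a single point on those geometries. Unless something else is named, an energy here is an electronic energy at B3LYP-D3(BJ)/def2-SVP in the gas phase, and a barrier is counted from the reactant at its lowest located minimum.

B: Give me the shifts before any barrier. Begin with the two levels that keep the functional of the geometry's level and change the basis set.

A: In electronic energy in the gas phase, the change from B3LYP-D3(BJ)/def2-SVP to B3LYP-D3(BJ)/6-31G(d)//B3LYP-D3(BJ)/def2-SVP moves the barrier, counted from the reactant at its lowest located minimum, by 0.7 kcal/mol, which counts as about the same. For the second of these two, in electronic energy in the gas phase, the change from B3LYP-D3(BJ)/def2-SVP to B3LYP-D3(BJ)/def2-TZVP//B3LYP-D3(BJ)/def2-SVP moves the barrier, counted from the reactant at its lowest located minimum, by 0.6 kcal/mol, which counts as about the same.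

B: And the two levels built on other functionals?

A: In electronic energy in the gas phase, the change from B3LYP-D3(BJ)/def2-SVP to M06-2X/6-311+G(d,p)//B3LYP-D3(BJ)/def2-SVP lowers the barrier, counted from the reactant at its lowest located minimum, by 2.0 kcal/mol. In the remaining case, in electronic energy in the gas phase, the change from B3LYP-D3(BJ)/def2-SVP to ωB97X-D/def2-TZVP//B3LYP-D3(BJ)/def2-SVP lowers the barrier, counted from the reactant at its lowest located minimum, by 1.2 kcal/mol.

B: What are the barriers themselves, in that same sequence of levels?

A: The barrier in electronic energy above the reactant at its lowest located minimum in the gas phase, always with the saddle point and the minima on both sides as optimised at B3LYP-D3(BJ)/def2-SVP, comes to 14.8 kcal/mol at B3LYP-D3(BJ)/def2-SVP, 14.1 kcal/mol at B3LYP-D3(BJ)/6-31G(d), 14.2 kcal/mol at B3LYP-D3(BJ)/def2-TZVP, 12.8 kcal/mol at M06-2X/6-311+G(d,p) and 13.6 kcal/mol at ωB97X-D/def2-TZVP.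

B: Now the other end of the path. What separates the aldehyde-borane adduct on the left from the boron-bound alkoxy product on the right?

A: For the two sides, the calculation gives a -38.6 kcal/mol reaction energy in electronic energy between the separate, relaxed molecules of the two sides at B3LYP-D3(BJ)/def2-SVP in the gas phase. Next comes a -38.2 kcal/mol reaction energy in electronic energy between the separate, relaxed molecules of the two sides at B3LYP-D3(BJ)/6-31G(d)//B3LYP-D3(BJ)/def2-SVP in the gas phase. Then stands a -37.5 kcal/mol reaction energy in electronic energy between the separate, relaxed molecules of the two sides at B3LYP-D3(BJ)/def2-TZVP//B3LYP-D3(BJ)/def2-SVP in the gas phase. The fourth entry is a -42.5 kcal/mol reaction energy in electronic energy between the separate, relaxed molecules of the two sides at M06-2X/6-311+G(d,p)//B3LYP-D3(BJ)/def2-SVP in the gas phase. The fifth is a -39.5 kcal/mol reaction energy in electronic energy between the separate, relaxed molecules of the two sides at ωB97X-D/def2-TZVP//B3LYP-D3(BJ)/def2-SVP in the gas phase.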